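The question is how high the barrier of the step `[C@]12(C=CC(=O)C(=C2)OC)[CH2:5]CC(=O)O1.O=C1[N:2](C(c2c1cccc2)=O)[O:4]>>C1C(=O)O[C@@]2(C=C(OC)C(=O)C=C2)[CH:5]1.c12ccccc2C([N:2](C1=O)[OH:4])=O` lies, and how long C5-H5 and H5-O4 are at its transition state.

The forecaster judged C5 to be an ordinary secondary ring carbon beside the spiro centre. This is a hydrogen atom transfer to the phthalimide N-oxyl radical. In the substrate the spiro carbon joins a five-membered lactone ring to a six-membered dienone ring, and C5 is the ring methylene bonded to that spiro carbon. In the phthalimide oxyl the radical oxygen O4 is bonded to N2. C5-H5 breaks and H5-O4 forms.

The forecaster expected the new carbon radical to get almost no delocalisation, since it thought the dienone alkenes one carbon too far from C5. The forecaster argued that the oxygen on the spiro carbon would pull electron density from the neighbouring carbon-hydrogen bond. That pull should weaken the polar help an electrophilic oxyl radical would normally receive at its transition state. The forecaster reasoned that the new oxygen-hydrogen bond would be weaker than an unactivated secondary carbon-hydrogen bond, so the step should be uphill. The barrier should exceed that cost. Weak contacts between the partners should be partly lost at the transition state and add to it. The forecaster concluded that an uphill step should have a late transition state, with H5 closer to O4 than to C5. It guessed one value for the barrier and one length each for C5-H5 and H5-O4.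

Gas-phase electronic energy is meant, counted from the two partners' complex. Behind the structures and energies stands the neural network potential OrbMol v2. The potential approximates ωB97M-V/def2-TZVPD. The electronic energies were corrected by a small network taught on like steps at the potential's target DFT level.

The calculation assigns the step an energy change of 20.2 kcal/mol from start to end of the path, the products lying together as one complex. The step faces a barrier that comes to 30.0 kcal/mol. The blind forecast of 20.0 kcal/mol for the barrier turned out 10.0 kcal/mol too low. The start is one located arrangement of the partners, in one conformer, which need not be the lowest.

Now the geometry. Inside the oxyl, the optimised structures have an N2-O4 separation of 1.25 Å at the start of the path, an N2-O4 distance of 1.33 Å in the transition state and an N2-O4 distance of 1.37 Å in the path's last minimum. On the carbon side they show C5-H5 of length 1.09 Å at the start of the path and a C5-H5 distance of 1.37 Å at the saddle. The forecast of 1.33 Å for C5-H5 proved 0.04 Å too short. The new bond to O4 has H5-O4 at 0.97 Å at the end of the path and an H5-O4 distance of 1.17 Å at the transition state. The forecast of 1.19 Å for H5-O4 proved 0.02 Å too long. Electronic energies contain no zero-point energy, and a hydrogen moves in this step.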